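Reading `Br[C:5]#[N+:4][O-:3].CC(C)OC(=O)[CH:7]=[CH2:2]>>CC(C)OC(=O)[C@H:7]1[C:5](Br)=[N:4][O:3][CH2:2]1` from left to right, the bonds to be made are C5-C7 and O3-C2, and nothing is broken outright.

As drawn, from left to right, this step is a 1,3-dipolar cycloaddition of a nitrile oxide to an alkene.

What are the two molecules? The one on the left, `[O-:3][N+:4]#[C:5]Br`, is a chain of C5, N4 and O3, with a bromine on C5, a formal positive charge on N4 and a formal negative charge on O3. The one on the right, `[CH2:2]=[CH:7]C(=O)OC(C)C`, is the isopropyl ester of acrylic acid: C7 carries the ester group and one hydrogen, and C2 is the methylene end.

What becomes of the multiple bonds? C5-N4 is drawn triple on the left and double in the product. C7-C2 drops to a single bond. The product shows neither formal charge.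

What does the product look like? In `CC(C)OC(=O)[C@@H:7]1[CH2:2][O:3][N:4]=[C:5]1Br`, a ring of five atoms runs through C7, C5, N4, O3 and C2. C7, bonded to C5, C2, the ester carbon and one hydrogen, is drawn as a stereocentre.

All barriers rest on electronic energies from B3LYP-D3(BJ)/def2-SVP; barriers are heights above the separated molecules; the geometries are those optimised in the gas phase, and a solvent model enters by single-point energies on them.

In the gas phase this step's barrier is 3.5 kcal/mol; in a conductor-like polarizable continuum model of acetonitrile it is 5.1 kcal/mol; that makes a shift of +1.6 kcal/mol.

Among the steps counted for the class, 1,540 in all, the median of the shifts is +1.6 kcal/mol, and +0.8 kcal/mol to +3.0 kcal/mol is the span of eight in ten; this step belongs to those counted and lies within that span.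

Turning to a further step of this class, its barrier in the gas phase plus 1.6 kcal/mol stands for the one in the conductor-like model of acetonitrile; the margin on that is 1.4 kcal/mol, the span's greatest distance from the median; no error of a continuum model is in that margin, only the spread of the shift; with 1.4 kcal/mol of margin on 1.6 kcal/mol, eight cases of ten share the sign of the shift, while its size runs from +0.8 kcal/mol to +3.0 kcal/mol.

For the step at hand, 3.5 kcal/mol plus 1.6 kcal/mol gives 5.1 kcal/mol, the very value computed in the conductor-like model of acetonitrile, to the tenth; the barrier in the gas phase, left as it is, lies 1.6 kcal/mol from the value computed in the conductor-like model of acetonitrile.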